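`CC[CH:5]=[N+:8]=[N-:3].C[C:7]#[C:6]CC#N`

What does the cycloaddition of a diazo compound to the alkyne `CC#CCC#N` do at its barrier and its transition state when the group on C5 is phenyl in place of ethyl?

The two reactions as drawn are `CC[CH:5]=[N+:8]=[N-:3].C[C:7]#[C:6]CC#N>>CC[C@H:5]1[N:8]=[N:3][C:6](CC#N)=[C:7]1C` for the ethyl member and `c1ccc([CH:5]=[N+:8]=[N-:3])cc1.C[C:7]#[C:6]CC#N>>C[C:7]1=[C:6](CC#N)[N:3]=[N:8][C@@H:5]1c1ccccc1` for the phenyl member. In both diazo reactants C5 is double-bonded to N8 and carries one hydrogen and the varied group. N8 bears the positive formal charge and N3, the terminal nitrogen, bears the negative one. The alkyne is the same in both members: C7 carries a methyl group and C6 carries the cyanomethyl group. Two bonds form, C5-C7 and N3-C6, and the product has a five-membered ring of C5, N8, N3, C6 and C7. C5-N8 drops to a single bond, and C6-C7 drops from a triple to a double bond. The one change therefore sits directly on C5, an atom that gains a bond.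

The forecaster expected the phenyl ring to conjugate with C5 in the reactant and to stabilise the diazo compound. It reasoned that C5 would bend on the way to the ring and that this conjugation would be largely lost at the transition state. The forecaster thought that an ethyl group would do nothing in particular to the reactant. It argued that the phenyl member alone would bear this penalty of distortion. The forecaster concluded that the ethyl member would have the lower barrier, and it also guessed the size of the gap between the two.

Unless something else is named, an energy here is an electronic energy at ωB97M-V/def2-TZVP on geometries from B3LYP-D3(BJ)/def2-SVP in the gas phase and a barrier is counted from the separated molecules. The blind forecast that the ethyl member would have the lower barrier holds: the barrier in electronic energy above the separated molecules at ωB97M-V/def2-TZVP//B3LYP-D3(BJ)/def2-SVP in the gas phase for the ethyl member, 14.4 kcal/mol, is lower than that for the phenyl member, 15.9 kcal/mol. As to the size of the gap, the blind forecast of 2.0 kcal/mol for the gap by which the ethyl member would lie below the other, both barriers taken in electronic energy above the separated molecules at ωB97M-V/def2-TZVP//B3LYP-D3(BJ)/def2-SVP in the gas phase, came out 0.5 kcal/mol too large, which counts as a hit. Set side by side in the calculation, the barrier in electronic energy above the separated molecules at ωB97M-V/def2-TZVP//B3LYP-D3(BJ)/def2-SVP in the gas phase of the phenyl member lies 1.5 kcal/mol above that of the ethyl member.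

Next come the two transition states themselves. For these, charges are IAO charges and bond orders are Wiberg bond orders in the IAO basis, at B3LYP-D3(BJ)/def2-SVP. The transition state is early in both members. Turning to the forming bonds C5-C7 and N3-C6 and the four atoms they join, the two members are about the same in the mean share of their change in bond order that the two forming bonds have made, the charge on C5, the charge on N3, the charge on C7 and the charge on C6, all at the transition state.

How evenly do C5-C7 and N3-C6 change in each member? The synchronicity at the transition state of the ethyl member, 0.86, is smaller than that at the transition state of the phenyl member, 0.92.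

The step ends at the ring `CC[C@H]1N=NC(CC#N)=C1C` or `CC1=C(CC#N)N=N[C@@H]1c1ccccc1`, and the reaction energy in electronic energy between the separate, relaxed molecules of the two sides at ωB97M-V/def2-TZVP//B3LYP-D3(BJ)/def2-SVP in the gas phase for the phenyl member, -54.5 kcal/mol, is higher than that for the ethyl member, -60.6 kcal/mol.

Last comes a second pair of barriers: the barrier in electronic energy above the separated molecules at B3LYP-D3(BJ)/def2-SVP in the gas phase for the phenyl member, 12.6 kcal/mol, is higher than that for the ethyl member, 11.2 kcal/mol.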